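Here is the step in front of you, labels and all: `C[C:3]1(C)[C:5](=O)[O:2][C@H:1]1C(F)(F)F>>C[C:3](C)=[CH:1]C(F)(F)F.O=[C:5]=[O:2]`. The step drawn here, read from left to right, is a loss of carbon dioxide from a beta-lactone ([2+2] cycloreversion to an alkene). Start with the bonds: C3-C5 breaks, and C1-O2 breaks. What is new on the product side? C3-C1 rises to a double bond, and O2-C5 rises to a double bond. Now you can look at the molecules. What stands on the left? A single cyclic ester, whose four-membered ring holds three carbons and one oxygen. Which atom is which in it? You will find O2 as the ring oxygen, bonded to C1 and C5. C5 is the carbonyl carbon, with a double bond to its second oxygen. C3 bears two methyl groups. C1 bears one hydrogen and the trifluoromethyl group, and you see it drawn with a defined configuration. What stands on the right? Two separate molecules. One is an alkene with C3 and C1 as its double-bonded carbons, and the stereocentre at C1 is gone there. The other is carbon dioxide, with C5 as its central carbon, O2 as one oxygen and the former carbonyl oxygen as the other. All energies are electronic energies in the gas phase; by reaction energy is meant the difference between the separate, relaxed molecules of the two sides; the two levels differ in how the energy is computed, not in the structures: the geometries are those of B3LYP-D3(BJ)/def2-SVP. For this step the calculation gives a reaction energy of -12.2 kcal/mol at B3LYP-D3(BJ)/def2-SVP and of -19.1 kcal/mol at B3LYP-D3(BJ)/def2-TZVP; the shift is -6.9 kcal/mol. For this class (172 counted steps), the shift has its median at -6.0 kcal/mol; -6.7 kcal/mol to -5.1 kcal/mol holds eight of ten; this step, one of those counted, lies under that span. For a further step of this class, take 6.0 kcal/mol off the value at B3LYP-D3(BJ)/def2-SVP, and the result estimates that step's reaction energy at B3LYP-D3(BJ)/def2-TZVP, usually to within 0.9 kcal/mol, as far as that span reaches from the median; that margin is on the change of level alone. Worked on this step, -12.2 kcal/mol less 6.0 kcal/mol makes -18.2 kcal/mol, where B3LYP-D3(BJ)/def2-TZVP gives -19.1 kcal/mol, a gap of 0.9 kcal/mol, inside the margin; a step beyond the span's end nearer the median can still lie inside the margin, which is the span's longer side.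

How often such an estimate holds was counted on some computed cases of the class; for further cases it may hold less often.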